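Start with what is drawn. The reactant `Fc1ccccc1/[CH:9]=[CH:3]/[CH2:2][O:5][CH:7]=[CH2:1]` is an allyl vinyl ether. C9, one end of the allyl double bond, carries a phenyl ring with a fluorine in the ortho position. At the other end of the chain sits the vinyl group, C7 and C1, hanging on O5, and O5 is tied to the methylene carbon C2. To reach the product `Fc1ccccc1[C@@H:9]([CH2:1][CH:7]=[O:5])[CH:3]=[CH2:2]`, C1-C9 forms and O5-C2 breaks. C7-O5 rises to a double bond, giving the aldehyde, and C2-C3 rises to a double bond, giving the new terminal alkene. C1-C7 drops to a single bond, and C3-C9 drops to a single bond. The reacting atoms form a ring of six atoms at the transition state, in the chair shape.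

How high is the climb? The forecaster reasoned that the aryl group conjugated with the alkene steadies the reactant and that this conjugation goes away as the new bond is made. That alone should push the barrier up a little. The forecaster thought that the same aryl group would steady the character developing at its carbon on the way over, so that the two effects should roughly cancel. The fluorine was expected to change things hardly at all. For the energy of reaction, the forecaster argued that trading an alkene for a carbonyl group should pay well, but that the product would give back some of this with its aryl group parked on a saturated carbon.

Before any energy, the convention: barriers are counted from the reactant at its lowest located minimum; unless something else is named they are given in electronic energy, in the gas phase, at ωB97M-V/def2-TZVP//B3LYP-D3(BJ)/def2-SVP. For this rearrangement the calculation finds a 33.2 kcal/mol barrier in electronic energy above the reactant at its lowest located minimum at ωB97M-V/def2-TZVP//B3LYP-D3(BJ)/def2-SVP in the gas phase. The blind forecast of 28.0 kcal/mol for the barrier in electronic energy above the reactant at its lowest located minimum at ωB97M-V/def2-TZVP//B3LYP-D3(BJ)/def2-SVP in the gas phase came out 5.2 kcal/mol too low. On the energy balance of the two sides, the blind forecast of -17.0 kcal/mol for the reaction energy in electronic energy between the separate, relaxed molecules of the two sides at ωB97M-V/def2-TZVP//B3LYP-D3(BJ)/def2-SVP in the gas phase came out 2.4 kcal/mol too low.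

That figure is one of several for the same saddle point. Turning to the kind of energy, going from electronic energy to electronic energy with zero-point energy at B3LYP-D3(BJ)/def2-SVP in the gas phase lowers the barrier, counted from the reactant at its lowest located minimum, by 1.6 kcal/mol. The enthalpy of activation is the heat content of the transition state minus that of the reactant, thermal energy of motion included. For that step, going from electronic energy to enthalpy at B3LYP-D3(BJ)/def2-SVP in the gas phase lowers the barrier, counted from the reactant at its lowest located minimum, by 1.9 kcal/mol. With the harmonic free energy one gets a 32.7 kcal/mol barrier in free energy (harmonic, 1 atm) above the reactant at its lowest located minimum at ωB97M-V/def2-TZVP//B3LYP-D3(BJ)/def2-SVP in the gas phase. Treating the soft vibrations separately leaves a 32.3 kcal/mol barrier in free energy (low modes after Grimme, 1 atm) above the reactant at its lowest located minimum at ωB97M-V/def2-TZVP//B3LYP-D3(BJ)/def2-SVP in the gas phase, and at the other standard state the result is a 32.3 kcal/mol barrier in free energy (low modes after Grimme, 1 M) above the reactant at its lowest located minimum at ωB97M-V/def2-TZVP//B3LYP-D3(BJ)/def2-SVP in the gas phase.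

Next, other methods on the same structures: on the geometries optimised at B3LYP-D3(BJ)/def2-SVP, the saddle point's and those of the minima on both sides, the barrier in electronic energy above the reactant at its lowest located minimum in the gas phase comes to 28.1 kcal/mol at B3LYP-D3(BJ)/def2-SVP, 30.3 kcal/mol at B3LYP/6-31G(d), 34.8 kcal/mol at M06-2X/def2-TZVP, 33.4 kcal/mol at ωB97X-D/def2-TZVP and 33.2 kcal/mol at ωB97M-V/def2-TZVP. Set against the method of the geometry itself, in electronic energy in the gas phase, the change from B3LYP-D3(BJ)/def2-SVP to M06-2X/def2-TZVP//B3LYP-D3(BJ)/def2-SVP raises the barrier, counted from the reactant at its lowest located minimum, by 6.7 kcal/mol.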